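`C[CH:4]=[N+:5]=[N-:6].CCO[C:3]#[CH:8]`

Question: what does the group on C3 do to the barrier and to the transition state when a diazo compound adds across a terminal alkyne, with ethoxy in one reaction and methoxymethyl in the other?

Both reactions start from the same diazo partner, `C[CH:4]=[N+:5]=[N-:6]`, which carries a methyl group on C4, with N5 between C4 and N6. In the alkyne of the ethoxy member, `CCO[C:3]#[CH:8]`, oxygen is bonded directly to C3. In the alkyne of the methoxymethyl member, `COC[C:3]#[CH:8]`, a methylene carbon stands between C3 and the oxygen. C8 carries hydrogen in both. The ethoxy member is drawn as `C[CH:4]=[N+:5]=[N-:6].CCO[C:3]#[CH:8]>>CCO[C:3]1=[CH:8][C@@H:4](C)[N:5]=[N:6]1` and the methoxymethyl member as `C[CH:4]=[N+:5]=[N-:6].COC[C:3]#[CH:8]>>COC[C:3]1=[CH:8][C@H:4](C)[N:5]=[N:6]1`. The two new bonds are C4-C8 and N6-C3, C3-C8 drops from a triple to a double bond, and C4-N5 drops to a single bond. The group that varies therefore stands on an atom that gains a bond, and it is the only difference between the two reactions.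

Three questions are open. How high is each barrier? How do the new bonds stand at each transition state? Where does each step end?

Here the level is ωB97M-V/def2-TZVP//B3LYP-D3(BJ)/def2-SVP in the gas phase, energies are told in electronic energy and a barrier is measured from the separated molecules, save where something else is named. Setting the two members side by side, from the methoxymethyl member to the ethoxy member the barrier in electronic energy above the separated molecules at ωB97M-V/def2-TZVP//B3LYP-D3(BJ)/def2-SVP in the gas phase goes up by 3.0 kcal/mol, from 12.3 kcal/mol to 15.3 kcal/mol.

The varied group stands on C3, and the next bond to ask about is N6-C3. In the optimised structures, N6-C3 at the transition state of the ethoxy member, 2.51 Å, is longer than that bond at the transition state of the methoxymethyl member, 2.41 Å.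

Then comes C4-C8, at the far end of the alkyne from the group, and the question of how far each new bond has come. The bond orders are of Wiberg's kind, in the IAO basis, at B3LYP-D3(BJ)/def2-SVP, and the two members are about the same in the C4-C8 distance, the share of its change in bond order that C4-C8 has made and the share of its change in bond order that N6-C3 has made, all at the transition state.

Where on the path does the saddle point stand? In the calculation, the transition state is early in both members.

Both steps end in the ring drawn above, and for these ends the reaction energy in electronic energy between the separate, relaxed molecules of the two sides at ωB97M-V/def2-TZVP//B3LYP-D3(BJ)/def2-SVP in the gas phase for the ethoxy member, -67.9 kcal/mol, is lower than that for the methoxymethyl member, -60.7 kcal/mol.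

The barriers can also be set side by side on the geometries' own footing, where the barrier in electronic energy above the separated molecules at B3LYP-D3(BJ)/def2-SVP in the gas phase for the ethoxy member, 11.5 kcal/mol, is higher than that for the methoxymethyl member, 9.1 kcal/mol.

Does the barrier go along with the N6-C3 distance at the transition state here?

In this pair the lower barrier in electronic energy above the separated molecules at ωB97M-V/def2-TZVP//B3LYP-D3(BJ)/def2-SVP in the gas phase goes with the shorter N6-C3 distance at the transition state.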